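I start with what is drawn. `[H]/[N:2]=[CH:4]/C` has a nitrogen N2 that bears one hydrogen and is double-bonded to C4. C4 carries a methyl group and a hydrogen. `[CH3:6][N:5]=[CH2:1]` has N5 in the middle, double-bonded to the methylene carbon C1 and single-bonded to the methyl carbon C6. H6 is one of the hydrogens on C6.

Now the product, `C[CH:4]([NH2:2])[CH2:1][N:5]=[CH2:6]`. C4-C1 forms. N2-H6 forms. C6-H6 breaks. C4-N2 drops to a single bond. C1-N5 drops to a single bond. C6-N5 rises to a double bond. So the double bond at N5 changes sides, and N2 ends as an amino group.

I count the reacting atoms at the saddle point: C4, C1, N5, C6, H6, N2. They form a ring of six atoms.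

The saddle point and the minima on both sides were optimised at B3LYP-D3(BJ)/def2-SVP. The other levels are single points on those geometries.

What is open? How high is the barrier? What does the dispersion term do to it? Which way does the number go at the other level, and by how much?

I fix the convention: barriers are counted from the separated molecules; unless something else is named they are given in electronic energy, in the gas phase, at B3LYP-D3(BJ)/def2-SVP.

Shifts come before barriers. The calculation gives that at B3LYP-D3(BJ)/def2-SVP, in electronic energy, the D3(BJ) dispersion term lowers the barrier, counted from the separated molecules, by 5.8 kcal/mol. For the change of level, the calculation gives that set against B3LYP-D3(BJ)/def2-SVP, M06-2X/def2-TZVP//B3LYP-D3(BJ)/def2-SVP raises the barrier, counted from the separated molecules, by 7.1 kcal/mol, both in electronic energy in the gas phase.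

Now the barriers themselves, in the same order. From the calculation, the barrier in electronic energy above the separated molecules in the gas phase, always with the saddle point and the minima on both sides as optimised at B3LYP-D3(BJ)/def2-SVP, comes to 24.4 kcal/mol at B3LYP-D3(BJ)/def2-SVP, 30.2 kcal/mol at B3LYP/def2-SVP and 31.5 kcal/mol at M06-2X/def2-TZVP.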